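The one bond to be made in `c1(C)n2c(nc1)-c1cccnc1N(CC)c1c-2c([c:1]c(OC[CH:3]=[CH2:4])n1)C>>O1C[C@@H:3]([c:1]2c(c3c(nc21)N(CC)c1c(-c2ncc(C)n-32)cccn1)C)[CH2:4]` is C3-C1, and the drawn structures mark no bond as broken. C4-C3, a double bond in the reactant, drops to a single bond in the product. In kind, the step is an attack of an aryl radical on an allyl group that makes a five-membered ring.

On the reactant side, C1 is the ring carbon with the open valence; its two ring neighbours are the carbon bearing the ether oxygen and the carbon bearing a methyl group. The oxygen is joined through a methylene group to C3, the inner carbon of the double bond, and C4 is the terminal methylene. In the product, C3 carries C1, and the open valence stands on C4.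

Two matters stay open from the drawing alone. How far apart are C3 and C1 at the transition state? And how long is C4-C3 there, set beside its length on either side? The saddle point shows C3-C1 measuring 2.30 Å in the transition state and C4-C3 measuring 1.35 Å in the transition structure. The reactant has C4-C3 at 1.32 Å at the path's reactant end. The product has C4-C3 at 1.48 Å at the path's product end and C3-C1 measuring 1.52 Å at the product end of the path.

The structures give no energies: how high is the step, and where does it finish? For these two questions, energies are gas-phase free energy (298 K and 1 atm, Grimme's treatment of low modes), measured from the minimum at the start of the path. A neural network potential named OrbMol v2 supplied both energies and geometries. This step has a barrier that comes to 3.1 kcal/mol. The same step comes with a -32.7 kcal/mol reaction energy between the minima at either end. The barrier rests on a single starting conformer. The potential was built to copy ωB97M-V with def2-TZVPD.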